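`[H]/N=[C:7](\N[C:5](C)=[O:4])[C:2](C)=O`

The bonds to be made and broken among C7, C5, C2 and O4 are read from the drawn reaction: `[H]/N=[C:7](\N[C:5](C)=[O:4])[C:2](C)=O>>[H]/N=[C:7]1\N[C@:5]1(C)[O:4][C:2](C)=O`. The class of this step gathers steps that start from one molecule, drawn from two public data sets and recomputed at one level, in each of which, as here, a carbon-carbon bond forms, a carbon-oxygen bond forms, a carbon-carbon bond breaks and a carbon-oxygen double bond becomes a single bond. For the class it counts which bonds change and which of them share an atom, nothing else in the molecule; no member has more than 10 non-hydrogen atoms. The reactant is an open chain. C7 carries a doubly bonded imine nitrogen with its hydrogen, an acetyl group through C2, and a second nitrogen, which bears one hydrogen and links C7 to the carbonyl carbon C5. C5 carries a methyl group and the carbonyl oxygen O4; C2 carries a methyl group and its own carbonyl oxygen. Here C7-C5 forms between two carbons already linked through that second nitrogen. C2-O4 forms between the acetyl carbon and the oxygen of the other carbonyl group. C7-C2 breaks, which detaches the acetyl group from C7, and C5-O4 drops to a single bond. At the saddle point the reacting atoms C7, C5, O4 and C2 form a ring of four atoms. The product holds a new three-membered ring of C7, C5 and the nitrogen between them, with the imine on C7 as its exocyclic double bond. C5 is now a stereocentre bearing the methyl group, the ring nitrogen, C7 and O4, and O4 links it to the acetyl group as an ester. The two barriers told here count from the minimum at the reactant end of the path; in this class one molecule passes through the saddle point; all at B3LYP-D3(BJ)/def2-SVP in the gas phase, the geometries and harmonic frequencies too. To the electronic barrier is added the change in zero-point energy, the energy that a molecule's vibrations keep even at absolute zero. The electronic barrier of this step, 93.7 kcal/mol, becomes 91.4 kcal/mol with zero-point energy: the correction amounts to -2.3 kcal/mol. -2.3 kcal/mol is the median correction over 118 of the class's steps, and -3.8 kcal/mol to -1.5 kcal/mol holds four in five of them; the step told here lies inside that range. Taking 2.3 kcal/mol off the electronic barrier of each of these steps gave the one with zero-point energy to within 1.5 kcal/mol in at least four cases in five: the margin to keep. Here: 91.4 kcal/mol with the median correction, 91.4 kcal/mol by the calculation: 0.0 kcal/mol apart, inside the margin.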